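On seeing the structures, the forecaster thought of an insertion of an alkene into a ring bond. The starting ketone `O=[C:3]1[CH2:2]OC1(O)O` has a four-membered ring made up of the carbonyl carbon C3, the carbon that bears the two hydroxyl groups, the ring oxygen and the methylene carbon C2. The second molecule is `[CH2:5]=[CH2:6]`, and the product `O=[C:3]1[CH2:6][CH2:5][CH2:2]OC1(O)O` has a six-membered ring. In the step C2-C3 breaks, C2-C5 forms and C6-C3 forms.

The forecaster reasoned that the electron pair of the breaking bond and the electron pair of the alkene could not combine in a symmetric arrangement without orbital mismatch. It expected a distorted geometry or an uneven sharing of electrons along the way, and it expected the barrier to be very high on either count. The forecaster thought that the substituents would help to some degree. The lone pair of the ring oxygen should steady C2 as the ring bond lengthens, and C3 was expected to carry the complementary electron excess. Opening of the small ring should also make the stretching of the ring bond cheaper. The forecaster concluded that these effects would bring the barrier down from that of an unassisted insertion, but that it would stay very high.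

On the geometry, the forecaster pictured the ring bond as stretched beyond its usual length but still unsevered. The new bond at C2 should come out a little shorter than that, since the forecaster assumed that C2 would engage the alkene first. With breaking and forming pictured at about the same stage, the forecaster judged that the transition state would be central.

To name the two molecules for what comes next: partner A is `O=[C:3]1[CH2:2]OC1(O)O`, which bears C2 and C3, and partner B is `[CH2:5]=[CH2:6]`, which bears C5 and C6. The reacting atoms form a ring of four atoms at the saddle point, and the path has a single stage. The optimised saddle point has a C2-C3 distance of 1.80 Å at the transition state, against a C2-C3 distance of 1.53 Å at the reactant end of the path. For this ring bond, the blind forecast of 2.20 Å for C2-C3 at the transition state came out 0.40 Å too long. The bond at the methylene carbon comes next: the calculation finds a C2-C5 distance of 2.36 Å, set against a C2-C5 distance of 1.54 Å at the product end of the path. The blind forecast of 2.15 Å for C2-C5 at the transition state came out 0.21 Å too short. The third bond stands at a C6-C3 distance of 1.69 Å, and C2-C5 at the transition state, 2.36 Å, is longer than C6-C3, 1.69 Å.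

How far has each bond come? A convention is needed here: by bond order is meant the Wiberg bond order in the IAO basis, by charge the IAO charge, at B3LYP-D3(BJ)/def2-SVP. In these terms C6-C3 has made 67% of its change in bond order at the transition state, while C2-C3 has made 35% of its change in bond order and C2-C5 has made 20% of its change in bond order. The forecaster's guess that C2 would engage the alkene first does not hold: C6-C3 is well ahead of C2-C5. The alkene bond keeps a bond order of 1.25 for C6-C5. Across the set, the three forming and breaking bonds have made 41% of their change in bond order on average, with a synchronicity of 0.67 at the transition state. On the place of the saddle point along the path, the blind forecast that the transition state would be central holds: the saddle point is central.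

Charge moves between the molecules as well: partner B has given up 0.29 e of charge at the transition state. Within the alkene, C5 carries -0.28 e on C5 at the reactant end of the path and -0.11 e on C5 at the transition state.

The energies remain, and their convention is this: barriers are counted from the separated molecules; unless something else is named they are given in electronic energy, in the gas phase, at ωB97M-V/def2-TZVP//B3LYP-D3(BJ)/def2-SVP. Bending the two molecules into shape has its price, and the electronic distortion energy of partner B at B3LYP-D3(BJ)/def2-SVP in the gas phase, 8.4 kcal/mol, is smaller than that of partner A, 42.5 kcal/mol. Set against this is an electronic interaction energy of -5.8 kcal/mol between the two distorted partners at the transition state at B3LYP-D3(BJ)/def2-SVP in the gas phase. At the level of the geometry the climb is a barrier in electronic energy above the separated molecules at B3LYP-D3(BJ)/def2-SVP in the gas phase that comes to 45.0 kcal/mol. The single-point energy on that geometry yields a barrier in electronic energy above the separated molecules at ωB97M-V/def2-TZVP//B3LYP-D3(BJ)/def2-SVP in the gas phase that comes to 49.3 kcal/mol. Concerning this height, the blind forecast of 57.0 kcal/mol for the barrier in electronic energy above the separated molecules at ωB97M-V/def2-TZVP//B3LYP-D3(BJ)/def2-SVP in the gas phase came out 7.7 kcal/mol too high.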